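What changes in this ring, bond by bond, and how high is the barrier?

Start with what the drawing shows: `COC[C:3](=O)[C@@:2]1(C)[CH:6]=[CH:7][CH:4]=[CH:9]1>>COC[C:3](=O)[C@@H:6]1[C:2](C)=[CH:9][CH:4]=[CH:7]1`. As drawn, from left to right, this step is a [1,5]-sigmatropic shift of an acyl group around a cyclopentadiene ring.

The ring of the reactant has five carbon atoms: C2, C6, C7, C4 and C9. C2 is the one ring atom that bears no hydrogen, and beyond its two ring neighbours it carries two groups: a methyl group and the carbonyl carbon C3. C3 bears its doubly bonded oxygen and a methylene carrying a methoxy group. The ring neighbours of C2 are C6 and C9, each with one hydrogen, and each is one end of a ring double bond: C6-C7 on one side, C4-C9 on the other. C7 and C4 also bear one hydrogen each, and a single bond, C7-C4, joins them. The four atoms C6, C7, C4 and C9 make up the diene, and C2 closes the ring.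

Now the changes. C3-C2 breaks and C3-C6 forms, so C3 keeps its oxygen and its methylene while its ring partner changes from C2 to C6. Within the ring, C6-C7 drops to a single bond and C4-C9 drops to a single bond. C2-C9 rises to a double bond and C7-C4 rises to a double bond. What is new in the product, `COC[C:3](=O)[C@H:6]1[CH:7]=[CH:4][CH:9]=[C:2]1C`, is the place of the acyl group: C6 now bears C3 and one hydrogen, while C2 bears the methyl group alone and has its new double bond to C9.

Both barriers count from the reactant at its lowest located minimum, at B3LYP-D3(BJ)/def2-SVP in the gas phase, with geometries and harmonic frequencies of that level; in this class one molecule passes through the saddle point. The energy that vibrations keep at absolute zero, the zero-point energy, differs between starting point and saddle point: that difference is added. In electronic energy 20.1 kcal/mol, with zero-point energy 19.4 kcal/mol: this reaction's correction comes to -0.7 kcal/mol. Four in five of 145 counted reactions of the class show a correction from -1.5 kcal/mol to -0.8 kcal/mol, median -1.0 kcal/mol. A margin of 0.5 kcal/mol around the electronic barrier less 1.0 kcal/mol took in at least four in five of these reactions: keep it for a further reaction. What the median correction gives here, 19.1 kcal/mol, misses the computed 19.4 kcal/mol by 0.3 kcal/mol: inside the margin.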